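Two new bonds have to be made in `C/[CH:1]=[CH:5]\[CH:3]=[CH2:2].FC(F)[CH:6]=[O:7]>>C[C@@H:1]1[CH:5]=[CH:3][CH2:2][O:7][C@@H:6]1C(F)F`: C1-C6 and C2-O7. Which bonds have to break? None is lost outright: C1-C5, C3-C2 and C6-O7 each drop to a single bond, and C5-C3 rises to a double bond. The step drawn here, read from left to right, is a hetero-Diels-Alder reaction of a diene with a heterodienophile.

Look at where the groups sit. C1 carries the methyl group, C6 carries the difluoromethyl group, and C2 is the methylene end that takes up O7. Now walk round the product, `C[C@@H:1]1[CH:5]=[CH:3][CH2:2][O:7][C@@H:6]1C(F)F`: C1, C5, C3, C2, O7, C6, a ring of six atoms.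

The saddle point of this step is exo, and its reacting atoms form a ring of six atoms. That saddle point and the minima on both sides were optimised at B3LYP-D3(BJ)/def2-SVP in the gas phase, and every other level you meet today is a single point on those geometries. So here are your open questions. How high is the barrier at each level? What reaction energy comes with it?

Before any number, one convention: energies are given in electronic energy at B3LYP-D3(BJ)/def2-SVP in the gas phase and a barrier is counted from the separated molecules, unless something else is named. The calculation starts you off with a 19.9 kcal/mol barrier above the separated molecules, in electronic energy at B3LYP-D3(BJ)/def2-SVP in the gas phase.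

What happens when you keep the basis set and change the functional? You get an 18.1 kcal/mol barrier above the separated molecules, in electronic energy at PBE0-D3(BJ)/def2-SVP//B3LYP-D3(BJ)/def2-SVP in the gas phase. Now take a level with another basis set. Here you have a 27.4 kcal/mol barrier above the separated molecules, in electronic energy at B3LYP/6-31G(d)//B3LYP-D3(BJ)/def2-SVP in the gas phase. One level remains, with a basis set of its own. It gives a 23.4 kcal/mol barrier above the separated molecules, in electronic energy at M06-2X/6-311+G(d,p)//B3LYP-D3(BJ)/def2-SVP in the gas phase.

Now turn to the two ends of the path, and keep the same order. You begin with a reaction energy of -32.8 kcal/mol between the separate, relaxed molecules of the two sides, in electronic energy at B3LYP-D3(BJ)/def2-SVP in the gas phase. Next comes a reaction energy of -41.4 kcal/mol between the separate, relaxed molecules of the two sides, in electronic energy at PBE0-D3(BJ)/def2-SVP//B3LYP-D3(BJ)/def2-SVP in the gas phase. The third entry is a reaction energy of -25.8 kcal/mol between the separate, relaxed molecules of the two sides, in electronic energy at B3LYP/6-31G(d)//B3LYP-D3(BJ)/def2-SVP in the gas phase. The last is a reaction energy of -35.8 kcal/mol between the separate, relaxed molecules of the two sides, in electronic energy at M06-2X/6-311+G(d,p)//B3LYP-D3(BJ)/def2-SVP in the gas phase.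

And how large is each shift of the barrier against the geometry's own level? Take the shifts one at a time. In electronic energy in the gas phase, the change from B3LYP-D3(BJ)/def2-SVP to PBE0-D3(BJ)/def2-SVP//B3LYP-D3(BJ)/def2-SVP lowers the barrier, counted from the separated molecules, by 1.8 kcal/mol. Then comes the second one: in electronic energy in the gas phase, the change from B3LYP-D3(BJ)/def2-SVP to B3LYP/6-31G(d)//B3LYP-D3(BJ)/def2-SVP raises the barrier, counted from the separated molecules, by 7.5 kcal/mol. And for the third, in electronic energy in the gas phase, the change from B3LYP-D3(BJ)/def2-SVP to M06-2X/6-311+G(d,p)//B3LYP-D3(BJ)/def2-SVP raises the barrier, counted from the separated molecules, by 3.5 kcal/mol.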